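The bonds to be made and broken stand in the reaction `CCO[C:8](=[CH2:4])[CH2:3][Se@:2](C)=[O:7]>>CCO[C:8]([CH2:4][O:7][Se:2]C)=[CH2:3]`: C4-O7 forms and C3-Se2 breaks. As drawn, from left to right, this step is a [2,3]-sigmatropic rearrangement of an allylic sulfoxide or selenoxide (the Mislow-Evans type). The reactant is an allylic selenoxide: Se2 carries a methyl group, the doubly bound oxygen O7 and the methylene carbon C3, and it is drawn as a stereocentre. C3 is joined to C8, which bears an ethoxy group and a double bond to the terminal methylene carbon C4. The product is an allylic selenenate ester, in which O7 bridges C4 and Se2, and Se2 has two single bonds, one to O7 and one to its methyl group, and carries no stereo mark. Within the three-carbon unit, C4-C8 drops to a single bond and C8-C3 rises to a double bond, with C3 now the terminal methylene carbon. Se2-O7 drops to a single bond. Each reaction energy is taken between the reactant and the product, each at its lowest located minimum; the geometries come from B3LYP-D3(BJ)/def2-SVP and stay the same at both levels; the comparison is of electronic energies in the gas phase. This step's reaction energy is -17.7 kcal/mol at B3LYP-D3(BJ)/def2-SVP and -11.7 kcal/mol at B3LYP-D3(BJ)/def2-TZVP: the reaction energy shifts by +6.0 kcal/mol. For this class (139 counted steps), shifts run from +6.5 kcal/mol to +13.0 kcal/mol in eight cases of ten, with a median of +11.6 kcal/mol; this step, one of those counted, lies under that span. As to a further step of the class, its reaction energy at B3LYP-D3(BJ)/def2-SVP plus 11.6 kcal/mol stands for the one at B3LYP-D3(BJ)/def2-TZVP, usually to within 5.1 kcal/mol (how far that span reaches from its median); the margin tells how well the one level can stand in for the other in this class, not how accurate either is. This step by the rule: -17.7 kcal/mol plus 11.6 kcal/mol comes to -6.1 kcal/mol, where B3LYP-D3(BJ)/def2-TZVP gives -11.7 kcal/mol, a gap of 5.6 kcal/mol, outside the margin.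

How often such an estimate holds was counted on some computed cases of the class; for further cases it may hold less often.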